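`CC[C:3](CC)=[CH:1][CH2:7][N:5]=[N+:4]=[N-:8]`

The bonds you have to watch are N8-C3 and N5-C7, so look at the reaction as drawn: `CC[C:3](CC)=[CH:1][CH2:7][N:5]=[N+:4]=[N-:8]>>CC[C:3](CC)([CH:1]=[CH2:7])[N:8]=[N+:4]=[N-:5]`. What is the molecule on the left? It is `CC[C:3](=[CH:1][CH2:7][N:5]=[N+:4]=[N-:8])CC`, an alkene with an azide group on its allylic carbon: C3 and C1 are joined by the double bond, C7 is a methylene carbon bonded to C1, and the azide chain hangs on C7 by its nitrogen N5. And on the right? It is `[CH2:7]=[CH:1][C:3](CC)(CC)[N:8]=[N+:4]=[N-:5]`, where the same chain hangs on C3 by its other end, N8, and C1 and C7 make up a vinyl group. Left and right are isomers: nothing is lost and nothing comes in. The step drawn here, read from left to right, is a [3,3]-sigmatropic shift of an allylic azide (Winstein rearrangement).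

Now count the changes for yourself. Which bond forms? N8-C3 forms, between the terminal nitrogen of the chain and the carbon at the far end of the alkene. Which bond breaks? N5-C7 breaks, and that frees the other terminal nitrogen from its methylene carbon. What happens in the carbon chain? C7-C1 rises to a double bond, and C1-C3 drops to a single bond. The double bond has moved along the three carbons by one position.

And the azide chain? You see N5, N4 and N8 drawn with two double bonds on both sides, and N4 has the plus charge on both sides. The minus charge stands on N8 on the left and on N5 on the right.

What does this step bear at its reacting atoms? C3 carries two ethyl groups, left and right alike, and no hydrogen. C1 carries one hydrogen, and C7 carries two. The three nitrogens carry no further group. Neither ethyl group takes part in any bond change, and apart from the three nitrogens the molecule holds only carbon and hydrogen. You can put it like this: the azide chain leaves a carbon with two hydrogens and arrives at a carbon with none, which on the right is bonded to two ethyl groups, C1 and N8.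

Where, then, on the path from left to right does the saddle point of this step lie?

Energies are electronic, at B3LYP-D3(BJ)/def2-SVP in the gas phase, counted from the minimum at the reactant end of the path; how far a bond has come means the share made of its change in Wiberg bond order between the path's two ends. 23.0 kcal/mol is the barrier, +0.6 kcal/mol the reaction energy. The saddle point in numbers: N8-C3 2.20 Å (bond order 0.29) and N5-C7 2.14 Å (bond order 0.34). 48%: so far, on the mean, the two forming and breaking bonds have come at the saddle point; over 55 steps of the class, computed alike, the median is 52%, and the middle eight tenths run from 50% to 54%: this step lies under the lower end of that span. Up to a reaction energy of +3.5 kcal/mol, their median, these steps make up the less uphill half, with saddle points at a median of 50%; the other half at 54%: in this class the bonds have come less far at the saddle points of the less uphill steps; this step is of the less uphill half. Three classes computed alike, in the order of their median reaction energies, each with that median and with the median of how far the bonds have come at its saddle points: 126 steps of the kind a 1,3-dipolar cycloaddition of an azomethine imine to an alkene: -37.4 kcal/mol, 31%; 68 steps of the kind a [2+2] cycloaddition of two ketenes to a cyclobutane-1,3-dione: -27.8 kcal/mol, 39%; this step's own class, 55 steps: +3.5 kcal/mol, 52%. In 0 of every 100 steps of this step's class the bond that stands in N8-C3's place is further along at the saddle point than the one in N5-C7's, in 93 the other way round; in 7 the two are level or no call can be made; in this step N5-C7 is the further along. In this step's class the bonds have come within 2 points of the class's median in eight of ten or more of the steps: so much to allow for on a next step of the class; less far the less uphill that next step is.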